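`COc1ccc([N:2]([SiH3:7])[C:8](C)=[O:5])cc1`

Notes to self on what "the barrier" means for this step.

N2 carries three things: a silyl group through Si7, a benzene ring with a methoxy group para to N2, and C8. C8 carries a methyl group and is double-bonded to O5. The whole change as drawn: `COc1ccc([N:2]([SiH3:7])[C:8](C)=[O:5])cc1>>COc1ccc(/[N:2]=[C:8](\C)[O:5][SiH3:7])cc1`. As drawn, from left to right, this step is a 1,3-shift of a silyl group from nitrogen to oxygen. Si7-O5 forms and Si7-N2 breaks, while N2-C8 rises to a double bond and C8-O5 drops to a single bond.

The forecaster pictured a cyclic transition state with silicon briefly bound to both nitrogen and oxygen. It thought silicon would expand its coordination with ease. It reasoned that the cyclic arrangement and a partial loss of amide conjugation would raise the barrier. It judged that silicon would still make this shift easier than the matching carbon shift.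

The forecaster judged two effects to matter for the reaction energy. Losing the amide conjugation would be a cost. The silicon-oxygen bond should be stronger than the silicon-nitrogen bond it replaces. The forecaster expected the new carbon-nitrogen double bond to conjugate with the aryl ring. It reasoned that the aryl group would already weaken the amide conjugation in the reactant. On balance the product should lie below the reactant.

Now the height of the climb. Barriers are counted from the reactant at its lowest located minimum; unless something else is named they are given in electronic energy, in the gas phase, at ωB97M-V/def2-TZVP//B3LYP-D3(BJ)/def2-SVP. The calculation gives a barrier of 11.2 kcal/mol in electronic energy above the reactant at its lowest located minimum at ωB97M-V/def2-TZVP//B3LYP-D3(BJ)/def2-SVP in the gas phase. The blind forecast of 24.0 kcal/mol for the barrier in electronic energy above the reactant at its lowest located minimum at ωB97M-V/def2-TZVP//B3LYP-D3(BJ)/def2-SVP in the gas phase lies 12.8 kcal/mol over the calculated value.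

That number is the bare electronic energy. Zero-point energy is the vibrational energy a molecule keeps even in its lowest vibrational state. With this term included, the step has a barrier of 11.1 kcal/mol in electronic energy with zero-point energy above the reactant at its lowest located minimum at ωB97M-V/def2-TZVP//B3LYP-D3(BJ)/def2-SVP in the gas phase. Going from electronic energy to electronic energy with zero-point energy at B3LYP-D3(BJ)/def2-SVP in the gas phase moves the barrier, counted from the reactant at its lowest located minimum, by 0.1 kcal/mol, which counts as about the same.

Enthalpy comes next, and the step has a barrier of 10.6 kcal/mol in enthalpy above the reactant at its lowest located minimum at ωB97M-V/def2-TZVP//B3LYP-D3(BJ)/def2-SVP in the gas phase. Going from electronic energy to enthalpy at B3LYP-D3(BJ)/def2-SVP in the gas phase moves the barrier, counted from the reactant at its lowest located minimum, by 0.6 kcal/mol, which counts as about the same.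

Free energy brings a barrier of 12.6 kcal/mol in free energy (harmonic, 1 atm) above the reactant at its lowest located minimum at ωB97M-V/def2-TZVP//B3LYP-D3(BJ)/def2-SVP in the gas phase. Going from electronic energy to free energy (harmonic, 1 atm) at B3LYP-D3(BJ)/def2-SVP in the gas phase raises the barrier, counted from the reactant at its lowest located minimum, by 1.4 kcal/mol.

The treatment of the low modes gives a barrier of 12.0 kcal/mol in free energy (low modes after Grimme, 1 atm) above the reactant at its lowest located minimum at ωB97M-V/def2-TZVP//B3LYP-D3(BJ)/def2-SVP in the gas phase. Going from electronic energy to free energy (low modes after Grimme, 1 atm) at B3LYP-D3(BJ)/def2-SVP in the gas phase moves the barrier, counted from the reactant at its lowest located minimum, by 0.8 kcal/mol, which counts as about the same.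

For the standard state, the harmonic treatment gives a barrier of 12.6 kcal/mol in free energy (harmonic, 1 M) above the reactant at its lowest located minimum at ωB97M-V/def2-TZVP//B3LYP-D3(BJ)/def2-SVP in the gas phase. The low-mode treatment gives a barrier of 12.0 kcal/mol in free energy (low modes after Grimme, 1 M) above the reactant at its lowest located minimum at ωB97M-V/def2-TZVP//B3LYP-D3(BJ)/def2-SVP in the gas phase.

Now the level, with the geometries left as they are. With the saddle point and the minima on both sides kept as optimised at B3LYP-D3(BJ)/def2-SVP, the barrier in electronic energy above the reactant at its lowest located minimum in the gas phase comes to 12.8 kcal/mol at B3LYP-D3(BJ)/def2-SVP, 11.6 kcal/mol at M06-2X/def2-TZVP, 13.2 kcal/mol at ωB97X-D/def2-SVP, 12.1 kcal/mol at ωB97X-D/def2-TZVP and 11.2 kcal/mol at ωB97M-V/def2-TZVP. Each of these can be held against the level of the geometries. Shift by shift, going from B3LYP-D3(BJ)/def2-SVP to M06-2X/def2-TZVP//B3LYP-D3(BJ)/def2-SVP, in electronic energy in the gas phase, lowers the barrier, counted from the reactant at its lowest located minimum, by 1.2 kcal/mol. Next, going from B3LYP-D3(BJ)/def2-SVP to ωB97X-D/def2-SVP//B3LYP-D3(BJ)/def2-SVP, in electronic energy in the gas phase, moves the barrier, counted from the reactant at its lowest located minimum, by 0.4 kcal/mol, which counts as about the same. Then going from B3LYP-D3(BJ)/def2-SVP to ωB97X-D/def2-TZVP//B3LYP-D3(BJ)/def2-SVP, in electronic energy in the gas phase, moves the barrier, counted from the reactant at its lowest located minimum, by 0.7 kcal/mol, which counts as about the same.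

Last, where the step leads. The path ends with a reaction energy in electronic energy between the minima at the two ends of the path at ωB97M-V/def2-TZVP//B3LYP-D3(BJ)/def2-SVP in the gas phase that comes to 2.5 kcal/mol. The calculation adds a reaction energy in electronic energy between the separate, relaxed molecules of the two sides at ωB97M-V/def2-TZVP//B3LYP-D3(BJ)/def2-SVP in the gas phase that comes to 2.6 kcal/mol. It also gives a reaction energy in electronic energy between the minima at the two ends of the path at B3LYP-D3(BJ)/def2-SVP in the gas phase that comes to 3.9 kcal/mol. The blind forecast of -3.0 kcal/mol for the reaction energy in electronic energy between the separate, relaxed molecules of the two sides at ωB97M-V/def2-TZVP//B3LYP-D3(BJ)/def2-SVP in the gas phase lies 5.6 kcal/mol under the calculated value.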